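Reading `COC[C@@H:2](C)[CH2:4][N+:3](C)(C)[O-:6]>>COC[C:2](C)=[CH2:4].C[N:3](C)[OH:6]`, the bonds to deal with are these: H2-O6 has to be made, and H2-C2 and C4-N3 have to be broken.

The step drawn here, read from left to right, is a Cope elimination.

The left-hand side is one molecule, the tertiary amine oxide `COC[C@@H:2](C)[CH2:4][N+:3](C)(C)[O-:6]`. Its N3 carries a formal plus charge, and O6, bonded to N3, carries a formal minus charge. The right-hand side has two molecules. One is the alkene `[CH2:4]=[C:2](C)COC`, an ether with a methylene end at C4. The other is dimethylhydroxylamine `C[N:3](C)[OH:6]`, in which N3 and O6 are both uncharged as drawn.

For the chemist reading the drawing, the hydrogen to watch is H2. It starts on C2 and ends on O6, and the new H2-O6 bond makes the hydroxyl group of the hydroxylamine. C4-N3 breaks, and the nitrogen part leaves the carbon chain as the second molecule. C2 and C4 are neighbours, so the hydrogen and the nitrogen that leave the chain sit on adjacent carbons. C2-C4 rises to a double bond. On the left, C2 is a stereocentre as drawn, and it bears a methyl group and a methoxymethyl group beside H2 and C4. The stereocentre at C2 is lost with H2.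

The class is one in which one molecule becomes two; the geometries, the harmonic frequencies and the energies all come from one level, B3LYP-D3(BJ)/def2-SVP in the gas phase; each reaction energy is the difference between the separate, relaxed molecules of the two sides: what the product side has, less what the reactant side has.

This step's reaction energy: 6.1 kcal/mol in electronic energy, 1.7 kcal/mol with zero-point energy; the correction is -4.4 kcal/mol.

Zero-point energy is what vibrations hold even at absolute zero; one molecule ends as two, so some vibrations have turned into free motion, and the product side holds less zero-point energy.

Class aside, over 8,144 computed steps in which one molecule becomes two, none larger than 24 non-hydrogen atoms, the correction has a median of -3.8 kcal/mol, and four in five lie between -5.0 kcal/mol and -2.4 kcal/mol; without a class to go by, the estimate is the electronic reaction energy less 3.8 kcal/mol, give or take 1.4 kcal/mol.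

Narrowed to this class (66 counted steps) the median correction is -4.0 kcal/mol and four in five fall between -4.3 kcal/mol and -3.6 kcal/mol; the step told here stands under that range.

The finer rule puts the reaction energy with zero-point energy of a further step of the class at its electronic reaction energy less 4.0 kcal/mol, margin 0.4 kcal/mol, that range's farthest reach from its median; it is the correction's spread that the margin measures: how accurate the reaction energy is at this level is another matter.

On this step the coarser rule gives 2.3 kcal/mol against 1.7 kcal/mol computed: 0.6 kcal/mol apart, inside the coarser rule's margin of 1.4 kcal/mol.

The class's rule on this step: 6.1 kcal/mol less 4.0 kcal/mol gives 2.1 kcal/mol, 0.4 kcal/mol from the computed 1.7 kcal/mol, inside the class's margin of 0.4 kcal/mol; on this step the class's rule is the closer of the two; since the class's margin is the longer side of the class's range, a step beyond the end nearer the median can still lie inside that margin.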